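In `CCn1c[n:2][cH:3]c1>>CCn1c[c-:3][nH:2][cH+]1` the reacting atoms are direct neighbours in a five-membered ring of two nitrogens and three carbons: N2 is a ring nitrogen that carries only its two ring bonds, and C3 is a ring carbon that carries H3. Sorted by what happens to the bonds, this step stands with steps that start from one molecule, from two public data sets, recomputed alike, in which likewise a hydrogen-nitrogen bond forms and a carbon-hydrogen bond breaks. In the steps of one class the same bonds change and the same ones share an atom; the members have at most 9 non-hydrogen atoms. The reactant is an imidazole with an ethyl group on its second ring nitrogen, and it is drawn with no formal charges. On one side, N2 is joined to a ring carbon with a hydrogen of its own, and that carbon lies between N2 and the ethyl-bearing nitrogen. On the other side, C3 is joined to a further ring carbon, also with a hydrogen of its own, and that carbon closes the ring at the ethyl-bearing nitrogen. H3 passes from one ring atom to its direct neighbour: the C3-H3 bond breaks and the N2-H3 bond forms. In the product, `CCn1c[c-:3][nH:2][cH+]1`, N2 bears the former H3, C3 bears no hydrogen and a formal negative charge, and the ring carbon between the two nitrogens bears a formal positive charge. Gas phase, electronic energies, barriers from the minimum at the reactant end of the path; the geometries come from B3LYP-D3(BJ)/def2-SVP. Between B3LYP/def2-SVP and B3LYP-D3(BJ)/def2-SVP this step's barrier moves by -0.2 kcal/mol: from 87.5 kcal/mol to 87.3 kcal/mol. Of its class 223 steps are computed alike: for them that move has a median of -0.2 kcal/mol, and eight of ten lie between -0.6 kcal/mol and +0.2 kcal/mol: this step lies inside that span. A small median move, -0.2 kcal/mol: the allowance is what to mind; take the barrier at B3LYP/def2-SVP of a next step computed alike and add the median of its class; the barrier at B3LYP-D3(BJ)/def2-SVP should lie within 0.4 kcal/mol of that: it held in eight of ten or more of these steps. For this step the sum of 87.5 kcal/mol and the median is 87.3 kcal/mol; the barrier at B3LYP-D3(BJ)/def2-SVP is 87.3 kcal/mol, 0.0 kcal/mol away, within the allowance; without the median the distance is 0.2 kcal/mol. This step belongs to the 223 steps counted.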